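What barrier does the step `c1ccc2c(c1)ncn2-c1ccnc(n1)N[C@H](C)[C@@H]1[N:9](C)CCN(C(Nc2cc3c(cc2)cccc3)=O)C1.c1cc(F)ccc1[CH2:2][Br:4]>>C[C@@H](Nc1nccc(-n2cnc3ccccc32)n1)[C@H]1CN(C(=O)Nc2ccc3ccccc3c2)CC[N@+:9]1(C)[CH2:2]c1ccc(F)cc1.[Br-:4]` have, and how long are N9-C2 and C2-Br4 at its transition state?

The forecaster could see the drawn structures, the bonds that change and the question; it could see no calculated number. As drawn, the step is a substitution of halide by a tertiary amine. The substrate holds a six-membered ring with two nitrogen atoms. One of them, N9, carries a methyl group and bears no hydrogen. In the fluorobenzyl bromide, C2 is the methylene carbon between the fluorinated ring and Br4. N9-C2 forms and C2-Br4 breaks. In the product N9 carries a formal positive charge and Br4 stands apart as bromide.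

The forecaster pictured N9 approaching C2 opposite Br4. The forecaster reasoned that the separation of charge would be costly. It expected a strongly stretched carbon-bromine bond at the transition state, with the developing ion pair held by the attraction between its halves. The forecaster judged that the benzylic position and the bromide leaving group would help. It thought the branched substituent beside N9 would keep the forming nitrogen-carbon bond somewhat long and raise the barrier. It reasoned that the large substrate could recover some of this cost through contacts with the departing bromide. It argued that bringing two molecules together should add an entropy cost to the electronic barrier.

The origin of the energies and structures is OrbMol v2, a neural network potential. For the energies, values are gas-phase free energy (1 atm, 298 K, low modes after Grimme), counted from the isolated molecules, except where stated. The calculation arrives at a barrier of 29.7 kcal/mol. The blind guess of 30.0 kcal/mol for the barrier was 0.3 kcal/mol too high. One initial conformer underlies the barrier.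

Next comes the state of the two bonds at the saddle point. GFN2-xTB yielded both the charges and the Wiberg bond orders. The transition state carries an N9-C2 bond order of 0.32 at the saddle, beside a C2-Br4 bond order of 0.45.

Now the lengths, with the bond that breaks. The fluorobenzyl bromide shows a C2-Br4 length of 1.96 Å at the start of the path. The optimised saddle point has C2-Br4 of length 2.61 Å in the transition state. The forecast of 2.48 Å for C2-Br4 lay 0.13 Å too short.

The new bond remains. In the product the calculation returns N9-C2 at 1.53 Å at the end of the path. The saddle point has an N9-C2 length of 2.04 Å at the saddle point. The guess of 2.08 Å for N9-C2 proved 0.04 Å too long. The potential was built to copy ωB97M-V in def2-TZVPD.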